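Two molecules react as drawn: `C(=CCC[C@]1(O[C@H]1/[CH:8]=[N:11]/c1ccc(cc1)F)C)(C)C.[C:2](=O)([OH:1])[C@H]1[N:4](CCC1)[C:10]1CCOC[CH:9]=1>>O1C[C@H:9]([C@@H:8]([C@@H]2O[C@@]2(CCC=C(C)C)C)[NH:11]c2ccc(F)cc2)/[C:10](CC1)=[N+:4]1\[C@H]([C:2](=O)[O-:1])CCC1`. In the substrate, C8 is the imine carbon: it carries the epoxide ring and is double-bonded to N11, which bears the fluorophenyl group. In the pyranone proline enamine, C9 is the ring carbon joined by a double bond to C10, and C10 carries N4, the nitrogen of the proline ring. The carboxylic acid group on that ring holds H1 on O1. Across the arrow, C8-C9 forms and N11-H1 forms, while H1-O1 breaks. C8-N11 drops to a single bond, C10-C9 turns into a single bond and N4-C10 turns into a double bond, and the product as drawn has a positive charge on N4 and a negative charge on O1. The step is an addition of a proline enamine to an imine. How high is the saddle point of this step? Which kind of energy is quoted, and from which zero?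

Here, gas-phase electronic energy is meant, measured from the isolated molecules, if nothing else is said. Energies and geometries rest on the neural network potential OrbMol v2. The transition state carries a 4.2 kcal/mol barrier in electronic energy above the separate molecules. A single initial conformer stands behind the barrier.

What does the kind of energy do to this number? Next comes free energy, with the low modes treated after Grimme. That treatment counts each vibration as something between an oscillator and a free rotor, the softer the vibration the closer to the rotor. The same transition state carries a 20.6 kcal/mol barrier in free energy (low modes after Grimme, 1 atm and 298 K) above the separated molecules. The barrier measured from the isolated molecules rises by 16.4 kcal/mol when free energy replaces electronic energy.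

The zero is open as well. Two partners can be counted apart, or as the pair that they form at a minimum of their own. What does the second choice give? For electronic energy the answer is a 19.2 kcal/mol barrier in electronic energy above the complex of the two partners. Counting from the complex of both partners instead of the separated molecules adds 15.0 kcal/mol to the electronic barrier. For free energy the answer is a 20.7 kcal/mol barrier in free energy above the complex of both partners.

The step shows a reaction energy of -1.2 kcal/mol in electronic energy from the first minimum to the last (counted from the reactants' complex, not from the separate molecules). The potential approximates ωB97M-V in def2-TZVPD. To agree with DFT on similar steps, the energy of the saddle point was lowered by three tenths of a kcal/mol. Zero-point energy is missing from the electronic energies, and a hydrogen moves in this step.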